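The forecaster could see the structures and the list of bonds that change; it could see no energy, no length and no bond order of the calculation. The step as drawn is `C[C@H]1[C@H](S(C)(=O)=O)[C@@H:8]2[CH:5]=[N:1][C@H:9]1[N:6]=[N:2]2>>C[C@H]1[C@H](S(C)(=O)=O)[CH:8]=[CH:5][N:1]=[CH:9]1.[N:2]#[N:6]`. As drawn, from left to right, this step is a retro-Diels-Alder loss of dinitrogen from the bicyclic adduct of an azine and an alkene.

The reactant is bicyclic, with C8 and C9 as bridgeheads joined by three bridges: N2 and N6 with their double bond, C5 and N1 with theirs, and a saturated two-carbon bridge that carries the methyl group and the methylsulfonyl group. Two bonds break, C8-N2 and N6-C9. N2 and N6 leave as dinitrogen, with N2-N6 rising to a triple bond, and what stays is a six-membered ring in which C8-C5 rises to a double bond, C9-N1 rises to a double bond and N1-C5 drops to a single bond.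

What would a reader of these structures make of that? The forecaster reasoned that six electrons would flow round the cyclic array in one shift. It argued that a diene with nitrogen in it should stabilise the path less than an all-carbon diene would. It thought that the two saturated carbons would take no part, and it judged from these points what the barrier should be. The forecaster reasoned that the lone pair on N1 would push toward C9 and assist the cleavage of N6-C9. It expected that bond to be the longer at the transition state, and it expected C8-N2 to be the shorter. The forecaster reasoned that so strongly exothermic a step should have a transition state that is not late. It pictured a central transition state, with both bonds partly stretched.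

What has to be known, then? How many stages does the path have? The path has a single stage, with a single imaginary frequency of 485i cm-1 at its saddle point. Before any height can be named, the terms must be fixed: unless something else is named, an energy here is an enthalpy at B3LYP-D3(BJ)/def2-TZVP on geometries from B3LYP-D3(BJ)/def2-SVP in the gas phase and a barrier is counted from the minimum at the reactant end of the path. How high is the climb? One set of structures, the saddle point and the minima on both sides as optimised at B3LYP-D3(BJ)/def2-SVP, gives a barrier in enthalpy above the minimum at the reactant end of the path in the gas phase of 5.1 kcal/mol at B3LYP-D3(BJ)/def2-SVP, 7.6 kcal/mol at M06-2X/6-311+G(d,p), 8.0 kcal/mol at PBE0-D3(BJ)/def2-TZVP, 8.9 kcal/mol at ωB97X-D/6-311+G(d,p) and 4.1 kcal/mol at B3LYP-D3(BJ)/def2-TZVP. For the height of the climb, the blind forecast of 29.0 kcal/mol for the barrier in enthalpy above the minimum at the reactant end of the path at B3LYP-D3(BJ)/def2-TZVP//B3LYP-D3(BJ)/def2-SVP in the gas phase came out 24.9 kcal/mol too high. And the two ends of the path? The calculation has a -38.7 kcal/mol reaction energy between the minima at the two ends of the path, in enthalpy at B3LYP-D3(BJ)/def2-TZVP//B3LYP-D3(BJ)/def2-SVP in the gas phase.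

Now the lengths. How long is C8-N2? The optimised structures show C8-N2 measuring 1.52 Å at the reactant end of the path, then C8-N2 measuring 1.89 Å at the transition state. The forecast of 2.05 Å for C8-N2 came out 0.16 Å too long. And N6-C9? Here the path shows N6-C9 measuring 1.51 Å at the reactant end of the path, then N6-C9 measuring 1.74 Å at the transition state. The forecast of 2.25 Å for N6-C9 came out 0.51 Å too long. C8-N2 at the transition state, 1.89 Å, is longer than N6-C9, 1.74 Å. The forecast that N6-C9 would be the longer of the two does not hold.

How much of each bond remains? Here by bond order is meant the Wiberg bond order in the IAO basis, by charge the IAO charge, at B3LYP-D3(BJ)/def2-SVP. The bond order of N6-C9 at the transition state, 0.63, is larger than that of C8-N2, 0.55. Around the ring the transition state carries C8-C5 with a bond order of 1.24 at the transition state, C9-N1 with a bond order of 1.24 and N1-C5 with a bond order of 1.61. The azo bridge has N2-N6 with a bond order of 2.33.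

What does the motion across the saddle point look like? C8-N2 makes up 54% of the stretching of the two breaking bonds in the imaginary mode, and N6-C9 makes up 46% of the stretching of the two breaking bonds in the imaginary mode. The two breaking bonds show a synchronicity of 0.88 at the transition state.

How far along the path does all this stand? C8-N2 has covered 41% of the way to its product bond order at the transition state, and N6-C9 has covered 33% of the way to its product bond order. The two breaking bonds have made 37% of their change in bond order on average. On the look of the transition state, the blind forecast that the transition state would be central does not hold: the saddle point is early.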